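Note to self: start with the frontier orbitals of the two partners in `N#C[C:6]#[CH:7].C1CO[BH:3]O1>>N#C[C:6](=[CH2:7])[B:3]1OCCO1`, where partner A is `[CH:7]#[C:6]C#N`, which bears C6 and C7, and partner B is `[BH:3]1OCCO1`, which bears H3 and B3. Partner A has the HOMO of partner A at -8.6 eV at B3LYP-D3(BJ)/def2-SVP and the LUMO of partner A at -1.7 eV at B3LYP-D3(BJ)/def2-SVP. Partner B has the HOMO of partner B at -7.8 eV at B3LYP-D3(BJ)/def2-SVP and the LUMO of partner B at 0.8 eV at B3LYP-D3(BJ)/def2-SVP. Which pairing of a filled orbital with an empty one lies closer? The gap from the HOMO of partner B to the LUMO of partner A at B3LYP-D3(BJ)/def2-SVP, 6.0 eV, is smaller than the gap from the HOMO of partner A to the LUMO of partner B at B3LYP-D3(BJ)/def2-SVP, 9.5 eV.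

The step drawn here, read from left to right, is a hydroboration of an alkyne by a free monomeric borane, boron and hydrogen adding to one side over four centres.

Now read the drawing atom by atom. Partner B is a five-membered ring with two oxygens. B3 is bonded to both ring oxygens and to H3. In partner A, C7 is the alkyne end and carries a hydrogen of its own, and C6 is the inner alkyne carbon and carries the cyano group. Two bonds form, C6-B3 and C7-H3, and B3-H3 breaks. C6-C7 is drawn triple on the left and double on the right. In the drawn product `[CH2:7]=[C:6](C#N)[B:3]1OCCO1`, boron stands on C6 and the former H3 stands on C7.

Open questions for the saddle point: how long are the three bonds there, how far has each one come, and does anything interrupt the path?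

The optimised structure has C6-B3 at 1.90 Å and C7-H3 at 1.57 Å and B3-H3 at 1.28 Å at the transition state. For reference points, B3-H3 starts from B3-H3 at 1.20 Å at the reactant end of the path. The two new bonds end as C6-B3 at 1.57 Å at the product end of the path and C7-H3 at 1.09 Å.

To put progress on a scale, note that the bond orders are of Wiberg's kind, in the IAO basis and the charges are IAO charges, at B3LYP-D3(BJ)/def2-SVP. C6-B3 has made 41% of its change in bond order at the transition state, while C7-H3 has made 24% of its change in bond order. B3-H3 has made 39% of its change in bond order, and on average the three forming and breaking bonds stand at 34% of their change in bond order. Where does that place the saddle point between the two ends? In the calculation, this is an early transition state. The three bonds move with a synchronicity of 0.85 at the transition state, and the path runs in one stage.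

Which atoms carry the motion across the saddle point? The mode in question is a single imaginary frequency of 703i cm-1. C7-H3 makes up 76% of the stretching of the three forming and breaking bonds in the imaginary mode, and C6-B3 makes up 20% of the stretching of the three forming and breaking bonds in the imaginary mode. For the remainder, B3-H3 makes up 4% of the stretching of the three forming and breaking bonds in the imaginary mode.

That leaves two questions: how high is the climb, and where does the step end? For the energies, the setting, unless another is named: electronic energy, ωB97M-V/def2-TZVP//B3LYP-D3(BJ)/def2-SVP, the gas phase, with a barrier measured from the complex of the two partners. Computed, the crossing is a 41.2 kcal/mol barrier at ωB97M-V/def2-TZVP//B3LYP-D3(BJ)/def2-SVP in the gas phase, in electronic energy, above the complex of the two partners. The step closes with a -50.1 kcal/mol reaction energy at ωB97M-V/def2-TZVP//B3LYP-D3(BJ)/def2-SVP in the gas phase, in electronic energy, between the minima at the two ends of the path.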